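The bonds to be made and broken stand in `CO[C@:3]12[CH:9]=[CH:2][C@H:8]([CH2:11][CH2:10]1)[C:5](C#N)=[C:4]2C#N>>CO[c:3]1[cH:9][cH:2][cH:8][c:5](C#N)[c:4]1C#N.[CH2:11]=[CH2:10]`: C3-C10 and C8-C11 break, and no two atoms that lie apart on the left come to be bonded on the right. As drawn, from left to right, this step is a retro-Diels-Alder loss of an alkene from a bicyclooctadiene to an arene.

The reactant is a single bicyclic molecule whose two bridgehead carbons are C3 and C8. Three bridges link them: C9 and C2, joined by a double bond; C4 and C5, also joined by a double bond; and C10 and C11, two methylene carbons joined by a single bond. C3 carries a methoxy group and C8 carries a hydrogen. C4 and C5 each carry a cyano group, with C4 bonded to C3 and C5 bonded to C8. On the right stand two molecules. One is ethene, `[CH2:11]=[CH2:10]`, in which C11-C10 rises to a double bond. The other is `CO[c:3]1[cH:9][cH:2][cH:8][c:5](C#N)[c:4]1C#N`, whose benzene ring is made up of C3, C9, C2, C8, C5 and C4. C3-C9, C3-C4, C2-C8 and C8-C5, single bonds on the left, are ring bonds of the arene here, as are C9-C2 and C5-C4, double bonds on the left.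

The geometries come from B3LYP-D3(BJ)/def2-SVP and stay the same at both levels; the comparison is of electronic energies in the gas phase; by reaction energy is meant the difference between the separate, relaxed molecules of the two sides. At B3LYP/def2-SVP this step's reaction energy is -10.6 kcal/mol; at B3LYP-D3(BJ)/def2-SVP it is -2.0 kcal/mol, a shift of +8.6 kcal/mol. Within the class, over 174 counted steps, the shift has its median at +8.0 kcal/mol; +7.2 kcal/mol to +9.3 kcal/mol holds eight of ten; this step is among those counted and lies inside that span. For a further step in this class, add 8.0 kcal/mol to its reaction energy at B3LYP/def2-SVP to estimate the one at B3LYP-D3(BJ)/def2-SVP, allowing 1.3 kcal/mol, as far as that span reaches from the median; it is the shift's spread that the margin measures: how near either level comes to the true value is another matter. On this step: -10.6 kcal/mol plus 8.0 kcal/mol gives -2.6 kcal/mol; at B3LYP-D3(BJ)/def2-SVP the calculation gives -2.0 kcal/mol, a gap of 0.6 kcal/mol, inside the margin; without the median shift the two values lie 8.6 kcal/mol apart. This step's reaction energy is better taken from ωB97M-V/def2-TZVP, which on the same geometries gives +2.2 kcal/mol. Whether the step is uphill or downhill therefore depends on the level.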